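In `C[N@H+:4]([O-:1])[CH2:7]O` the nitrogen N4 carries a formal positive charge and four substituents: a methyl group, a hydrogen, the negatively charged oxygen O1 and the methylene carbon C7. C7 in turn bears a hydroxyl group. O1 and C7 are both attached to N4 and have no bond to each other. In the product `C[NH:4][O:1][CH2:7]O` both formal charges are gone, and C7 is attached to O1, which still holds on to N4. Reading the two drawings side by side, the hydroxymethyl group moves from nitrogen to the neighbouring oxygen: C7-N4 breaks and C7-O1 forms, in the same step. The methyl group, the hydrogen on N4 and the hydroxyl group on C7 keep their places.

The saddle point of this shift, and the minima on both sides of it, were optimised at B3LYP-D3(BJ)/def2-SVP in the gas phase; the other levels considered are single points on those geometries. Two questions are open. How high is the barrier of this migration? And how does the number differ among the levels applied to this saddle point?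

As to convention, barriers are counted from the minimum at the reactant end of the path; unless something else is named they are given in electronic energy, in the gas phase, at B3LYP-D3(BJ)/def2-SVP. For the migration of C7 the geometry's own level yields a 57.2 kcal/mol barrier in electronic energy above the minimum at the reactant end of the path at B3LYP-D3(BJ)/def2-SVP in the gas phase. The single points at the second level give a 56.4 kcal/mol barrier in electronic energy above the minimum at the reactant end of the path at B3LYP/def2-SVP//B3LYP-D3(BJ)/def2-SVP in the gas phase. The third level returns a 58.4 kcal/mol barrier in electronic energy above the minimum at the reactant end of the path at ωB97M-V/def2-TZVP//B3LYP-D3(BJ)/def2-SVP in the gas phase.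

The energy balance between the two minima comes next. The optimisation level has a reaction energy in electronic energy between the minima at the two ends of the path at B3LYP-D3(BJ)/def2-SVP in the gas phase that comes to -14.0 kcal/mol. The second level supplies a reaction energy in electronic energy between the minima at the two ends of the path at B3LYP/def2-SVP//B3LYP-D3(BJ)/def2-SVP in the gas phase that comes to -15.2 kcal/mol. From the third level comes a reaction energy in electronic energy between the minima at the two ends of the path at ωB97M-V/def2-TZVP//B3LYP-D3(BJ)/def2-SVP in the gas phase that comes to -12.5 kcal/mol.

What remains is the shift of the barrier against the geometry's own level, in the same order. In electronic energy in the gas phase, the change from B3LYP-D3(BJ)/def2-SVP to B3LYP/def2-SVP//B3LYP-D3(BJ)/def2-SVP moves the barrier, counted from the minimum at the reactant end of the path, by 0.7 kcal/mol, which counts as about the same. In electronic energy in the gas phase, the change from B3LYP-D3(BJ)/def2-SVP to ωB97M-V/def2-TZVP//B3LYP-D3(BJ)/def2-SVP raises the barrier, counted from the minimum at the reactant end of the path, by 1.3 kcal/mol.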